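What has to happen in `C[C:5](=[O:2])/[CH:9]=[C:6](/Oc1ccccc1)[CH3:7]>>C/[C:5]([OH:2])=[CH:9]/[C:6](Oc1ccccc1)=[CH2:7]`, and how far is the barrier of this step corrected?

Start with the bonds: H7-O2 has to form and H7-C7 has to break. As drawn, from left to right, this step is a [1,5] sigmatropic shift of hydrogen from a methyl group, cis to the carbonyl group, to the oxygen of an enone or enal, giving a dienol. The reactant is a ketone. C5 carries O2 as its carbonyl oxygen, carries a methyl group, and is joined to C9, a carbon with one hydrogen. C9 is double-bonded to C6, which carries a phenoxy group through its oxygen and the methyl carbon C7. H7 is one of the three hydrogens on C7. The chain linking the two ends of the step runs C7, C6, C9, C5, O2. In the product, C5-O2 drops to a single bond, C9-C5 rises to a double bond, C6-C9 drops to a single bond and C7-C6 rises to a double bond. O2 now bears the former H7 as a hydroxyl group, and C7 is a terminal methylene carbon with two hydrogens.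

One level throughout, B3LYP-D3(BJ)/def2-SVP, gas phase, geometries and harmonic frequencies included; in this class one molecule passes through the saddle point; each barrier is taken from the reactant at its lowest located minimum. The zero-point energy is the vibrational energy left at absolute zero; the saddle point's share less the starting point's is added to the electronic barrier. For this step the calculation gives 26.9 kcal/mol in electronic energy and 24.2 kcal/mol with zero-point energy: its correction is -2.7 kcal/mol. A median correction of -2.6 kcal/mol comes from 225 counted steps of the class; the range -2.8 kcal/mol to -2.5 kcal/mol covers four of five; the step told here lies inside that range. Take 2.6 kcal/mol off a further step's electronic barrier to estimate its barrier with zero-point energy; of the class's counted steps at least four in five lay within the margin, 0.2 kcal/mol. Applied here the rule yields 24.3 kcal/mol, the calculation 24.2 kcal/mol; that leaves 0.1 kcal/mol, which is inside the margin.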